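What can be read off the drawing, before any energy is asked for? The reaction is `c1(ccc(OC(F)(F)F)cc1)Oc1n(nc(c1/C=N\OCc1[c:8]([Cl:9])c(CC)nn1C)C)C.C[S-:1]>>C(C)c1[c:8]([S:1]C)c(CO/N=C\c2c(Oc3ccc(OC(F)(F)F)cc3)n(C)nc2C)n(n1)C.[Cl-:9]`. The substrate holds two five-membered rings, each with two adjacent nitrogens, and one six-membered ring. C8 belongs to the ring that bears the ethyl group, and it carries Cl9. On one side C8 is bonded to the ring carbon with that ethyl group. On the other side it is bonded to a ring carbon with a methylene group, which links through oxygen to the oxime chain. In the methanethiolate, S1 carries the negative charge. Between the two sides of the drawing, C8-S1 forms and C8-Cl9 breaks.

The step is an attack of an anionic nucleophile on an aromatic carbon that bears a halogen.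

How high is the saddle point between these two sides, and which number is meant when someone says the barrier? For what follows, the zero is the isolated molecules, with gas-phase electronic energy, except where stated. Behind geometries and energies stands OrbMol v2, which is a neural network potential. The step comes out with a 10.0 kcal/mol barrier above the separate molecules, in electronic energy. The path was traced from a single starting conformer.

Is that the kind of energy to quote? The treatment of low modes after Grimme gives each vibration an entropy between that of a harmonic oscillator and that of a free rotor, closer to the rotor the softer the vibration, while zero-point energy and enthalpy stay harmonic. With that treatment the step carries a 20.7 kcal/mol barrier above the isolated molecules, in free energy (low modes treated after Grimme, 1 atm and 298 K). What does the choice of kind amount to? Free energy in place of electronic energy lifts the barrier measured from the separated molecules by 10.7 kcal/mol.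

A sceptic must also ask where the count begins. Two partners offer two zeros: apart from each other, or bound to each other in one minimum. The second zero gives a 27.8 kcal/mol barrier above the partners' complex, in electronic energy. Counting from the two partners' complex instead of the separate molecules adds 17.8 kcal/mol to the electronic barrier. In free energy the same zero gives a 27.2 kcal/mol barrier above the partners' complex, in free energy.

Where does the step lead? The computation returns a -34.5 kcal/mol reaction energy from start to end of the path, where the products lie together as one complex (a count from the complex of the reactants, not from the separate molecules), in electronic energy. The potential stands in for ωB97M-V/def2-TZVPD. To agree with DFT on like steps, the energy of the saddle point was lowered by three tenths of a kcal/mol.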